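`C1CC([C:4]#[N+:5][S-:8])C1.CC(C)(C)[C:6]#[CH:1]`

Two groups frame the reacting atoms as drawn. A cyclobutyl group sits on C4, the carbon end of the reactant `C1CC([C:4]#[N+:5][S-:8])C1`, and a tert-butyl group sits on C6, the inner carbon of the triple bond in `CC(C)(C)[C:6]#[CH:1]`. The other acetylenic carbon, C1, carries a single hydrogen and no further substituent. The cyclobutyl group is a saturated ring of four carbons. The tert-butyl group is a carbon that carries three methyl groups. In the three-atom chain of the cyclobutyl reactant, C4 is triple-bonded to N5 and N5 is joined to S8, with a formal plus charge on N5 and a formal minus charge on S8. S8 bears no substituent.

The reaction joins the two molecules at both ends of that chain. C4-C1 forms between the chain carbon and the hydrogen-bearing carbon of the acetylene, and S8-C6 forms between the sulfur and the carbon that carries the tert-butyl group. These are the two new bonds as drawn, and no bond breaks outright. C4-N5 and C1-C6, each triple in its reactant, remain as ring bonds, and neither stands as a triple bond in the product.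

The product is the isothiazole `CC(C)(C)[c:6]1[cH:1][c:4](C2CCC2)[n:5][s:8]1`. Its ring has five atoms: one sulfur, one nitrogen and three carbons. Going round the ring, S8 is bonded to N5, N5 to C4, C4 to C1, C1 to C6, and C6 to S8. The cyclobutyl group stays on C4, which now stands between N5 and C1. The tert-butyl group stays on C6, which now stands between S8 and C1. C1 keeps its hydrogen and lies between the two substituted ring carbons.

This reaction's class has a card, which rests on 41 reactions of our own computing; each is, as drawn, a 1,3-dipolar cycloaddition of a nitrile sulfide to an alkyne, and has a path that joins its two ends; all of them are computed here along the path that bonds the substituted carbon of the alkyne to the sulfur end of the dipole, and pair a nitrile sulfide with a terminal alkyne. At ωB97M-V/def2-TZVP//B3LYP-D3(BJ)/def2-SVP in the gas phase, all energies are electronic; a barrier counts from the separated molecules. The card's median barrier is 8.4 kcal/mol, and eight of ten of its barriers lie between 5.6 kcal/mol and 11.5 kcal/mol. How far such an estimate carries, the members show: left out in turn and given the median of the others, they are missed by 1.9 kcal/mol on the mean; for 44% of them the estimate lies within two kcal/mol. Left out in its turn, this reaction is given 8.4 kcal/mol. The barrier from the calculation itself is 11.0 kcal/mol. This barrier lies inside the span in which eight of ten of the card's barriers lie. The estimate came out 2.6 kcal/mol too low, a miss larger than the card's mean error of 1.9 kcal/mol. At the saddle point, for C4-C1 the card's middle eight tenths run from 2.16 Å to 2.36 Å, the card's estimate is 2.24 Å, the calculated length 2.22 Å; for S8-C6 the card's middle eight tenths run from 2.71 Å to 3.32 Å, the card's estimate is 2.84 Å, the calculated length 2.99 Å. Judged by how far the bond changes have come, the transition state is early.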